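`Cl[C:4]1=[CH:1][CH:9]=[CH:8]C1.c1coc([CH:3]=[O:5])n1`

How far does the barrier of this step differ from one level of theory to the next?

The bonds to be made are C8-C3 and C4-O5, and the step that asks for them is `Cl[C:4]1=[CH:1][CH:9]=[CH:8]C1.c1coc([CH:3]=[O:5])n1>>Cl[C@:4]12C[C@H:8]([CH:9]=[CH:1]1)[C@@H:3](c1ncco1)[O:5]2`. As drawn, from left to right, this step is a hetero-Diels-Alder reaction of a diene with a heterodienophile. Read the labels along the five-membered carbon ring: C4 carries the chlorine and is double-bonded to C1, C1 is joined to C9, and C9 is double-bonded to C8. In the other molecule, C3 carries the oxazole ring and is double-bonded to O5. No bond is drawn as broken outright. C1-C4 drops to a single bond, C8-C9 drops to a single bond, C3-O5 drops to a single bond, and C9-C1 rises to a double bond.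

The saddle point and the minima on both sides were optimised at B3LYP-D3(BJ)/def2-SVP, and every other level is a single point on those geometries. At the saddle point the reacting atoms form a ring of six atoms, and the shape is exo. What does each other level do to the barrier? How high is the barrier at each level? And what reaction energy belongs to each?

Unless something else is named, an energy here is an electronic energy at B3LYP-D3(BJ)/def2-SVP in the gas phase and a barrier is counted from the separated molecules. Take the shifts one at a time, beginning with the dispersion term of the geometry's own level: at B3LYP-D3(BJ)/def2-SVP, in electronic energy, the D3(BJ) dispersion term lowers the barrier, counted from the separated molecules, by 7.8 kcal/mol. Another basis set enters next, and in electronic energy in the gas phase, the change from B3LYP-D3(BJ)/def2-SVP to B3LYP/6-31G(d)//B3LYP-D3(BJ)/def2-SVP raises the barrier, counted from the separated molecules, by 7.5 kcal/mol (this shift includes the effect of dropping the dispersion correction). Now take a level with another functional and another basis set: in electronic energy in the gas phase, the change from B3LYP-D3(BJ)/def2-SVP to M06-2X/6-311+G(d,p)//B3LYP-D3(BJ)/def2-SVP raises the barrier, counted from the separated molecules, by 2.1 kcal/mol. With the basis set of the geometry's own level kept and the functional exchanged, in electronic energy in the gas phase, the change from B3LYP-D3(BJ)/def2-SVP to PBE0-D3(BJ)/def2-SVP//B3LYP-D3(BJ)/def2-SVP lowers the barrier, counted from the separated molecules, by 3.4 kcal/mol. The same basis set stands in the remaining level, and in electronic energy in the gas phase, the change from B3LYP-D3(BJ)/def2-SVP to ωB97X-D/def2-SVP//B3LYP-D3(BJ)/def2-SVP raises the barrier, counted from the separated molecules, by 2.4 kcal/mol.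

Now the barriers themselves, in the same order. The geometry's own level has a barrier of 15.4 kcal/mol at B3LYP-D3(BJ)/def2-SVP in the gas phase, in electronic energy, above the separated molecules. Beside it stands a barrier of 23.2 kcal/mol at B3LYP/def2-SVP//B3LYP-D3(BJ)/def2-SVP in the gas phase, in electronic energy, above the separated molecules. Then comes a barrier of 22.9 kcal/mol at B3LYP/6-31G(d)//B3LYP-D3(BJ)/def2-SVP in the gas phase, in electronic energy, above the separated molecules. The calculation next has a barrier of 17.5 kcal/mol at M06-2X/6-311+G(d,p)//B3LYP-D3(BJ)/def2-SVP in the gas phase, in electronic energy, above the separated molecules. After that stands a barrier of 12.0 kcal/mol at PBE0-D3(BJ)/def2-SVP//B3LYP-D3(BJ)/def2-SVP in the gas phase, in electronic energy, above the separated molecules. The list closes with a barrier of 17.8 kcal/mol at ωB97X-D/def2-SVP//B3LYP-D3(BJ)/def2-SVP in the gas phase, in electronic energy, above the separated molecules.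

The reaction energies run through the same levels. The geometry's own level has a reaction energy of -9.1 kcal/mol at B3LYP-D3(BJ)/def2-SVP in the gas phase, in electronic energy, between the separate, relaxed molecules of the two sides. Beside it stands a reaction energy of -1.8 kcal/mol at B3LYP/def2-SVP//B3LYP-D3(BJ)/def2-SVP in the gas phase, in electronic energy, between the separate, relaxed molecules of the two sides. Then comes a reaction energy of -2.5 kcal/mol at B3LYP/6-31G(d)//B3LYP-D3(BJ)/def2-SVP in the gas phase, in electronic energy, between the separate, relaxed molecules of the two sides. The calculation next has a reaction energy of -13.5 kcal/mol at M06-2X/6-311+G(d,p)//B3LYP-D3(BJ)/def2-SVP in the gas phase, in electronic energy, between the separate, relaxed molecules of the two sides. After that stands a reaction energy of -17.5 kcal/mol at PBE0-D3(BJ)/def2-SVP//B3LYP-D3(BJ)/def2-SVP in the gas phase, in electronic energy, between the separate, relaxed molecules of the two sides. The list closes with a reaction energy of -14.6 kcal/mol at ωB97X-D/def2-SVP//B3LYP-D3(BJ)/def2-SVP in the gas phase, in electronic energy, between the separate, relaxed molecules of the two sides.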